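`CC(=O)[C@@]1(C)C[C@H:2]2[CH:1]=[N:8][C@@H:3]1[N:4]=[N:9]2>>CC(=O)[C@@]1(C)C[CH:2]=[CH:1][N:8]=[CH:3]1.[N:9]#[N:4]`

`CS[C@]1(C)C[C@@H:2]2[CH:1]=[N:8][C@H:3]1[N:4]=[N:9]2>>CS[C@]1(C)C[CH:2]=[CH:1][N:8]=[CH:3]1.[N:9]#[N:4]`

As drawn, from left to right, either reaction is a retro-Diels-Alder loss of dinitrogen from the bridged adduct of an azine and an alkene or allene.

Same core in both the acetyl member and the methylthio member: a bridged bicycle whose bridgehead carbons, C2 and C3, are joined by three two-atom bridges. One bridge is the double bond N8-C1, with C1 on C2 and N8 on C3. The second is the doubly bonded pair N9-N4, with N9 on C2 and N4 on C3. The third is a methylene carbon on C2 and a quaternary ring carbon on C3.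

Bond changes, same for both: C2-N9 and N4-C3 break, and no bond forms between atoms that were apart. N9-N4 rises to a triple bond, C2-C1 rises to a double bond, C3-N8 rises to a double bond, and N8-C1 drops to a single bond.

The one change sits on the quaternary ring carbon, which also carries a methyl group: an acetyl group in the acetyl member, a methylthio group, attached through sulfur, in the methylthio member. That carbon is bonded directly to C3, which puts the group next to a reacting atom, not on one.

Products: dinitrogen, plus a six-membered ring of C1, C2, C3, N8, the methylene carbon and the quaternary carbon, still bearing both of its substituents.

The barriers are given in electronic energy, all of them at B3LYP-D3(BJ)/def2-SVP; no structure is optimised anew in the solvent model: the geometries are the gas-phase ones; a barrier means, for both members, the height above the reactant at its lowest located minimum; at 1.0 kcal/mol or less a gap counts as too close to call.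

The acetyl member comes to a barrier of 7.9 kcal/mol in the gas phase, the methylthio member to one of 6.7 kcal/mol; between the two lies a gap of 1.2 kcal/mol, the methylthio member being the lower.

In a conductor-like polarizable continuum model of acetonitrile the barrier is 9.6 kcal/mol for the acetyl member and 8.7 kcal/mol for the methylthio member: 0.9 kcal/mol apart, and so too close to call.

From the gas phase to the conductor-like model of acetonitrile the acetyl member's barrier moves by +1.7 kcal/mol and the methylthio member's by +2.0 kcal/mol; the gap, the methylthio member's barrier less the acetyl member's, goes from -1.2 kcal/mol to -0.9 kcal/mol: a move of 0.3 kcal/mol.

Over 416 counted pairs, made of 385 reactions of this class, the sizes of the moves have these medians: 1.7 kcal/mol for a barrier, 0.1 kcal/mol for a gap; for eight of ten gaps the move is 0.3 kcal/mol or less; 71 of the pairs have a gap that is called in the gas phase: in the conductor-like model of acetonitrile the order is kept in 44 of these, turned round in none and too close to call in 27; this pair is one of those counted.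

As for a further pair of this class, the gap in the conductor-like model of acetonitrile is estimated as the gap in the gas phase, plus or minus 0.3 kcal/mol in eight cases of ten; a single barrier is another matter: its median move, 1.7 kcal/mol, is at least twice the gap's, 0.1 kcal/mol; the 0.3 kcal/mol comes from the spread of the gaps' moves and says nothing of the error of the continuum model.

The gap of this pair moves by 0.3 kcal/mol, which lies within the 0.3 kcal/mol that covers eight cases of ten; and the order that is called in the gas phase cannot be called in the conductor-like model of acetonitrile.

How often such an estimate holds was counted on some computed cases of the class; for further cases it may hold less often.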